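`[Cl:2][C:9][Cl:8].CN(C)C(=O)[C:3]#[C:5]c1ccccc1`

The bonds to be made are C9-C3 and C9-C5, in the reaction `[Cl:2][C:9][Cl:8].CN(C)C(=O)[C:3]#[C:5]c1ccccc1>>CN(C)C(=O)[C:3]1=[C:5](c2ccccc2)[C@@:9]1([Cl:2])[Cl:8]`. As drawn, the step breaks no bond outright. As drawn, from left to right, this step is an addition of a singlet carbene to an alkyne (a cyclopropene forms).

What are the two molecules? The first, `[Cl:2][C:9][Cl:8]`, is dichlorocarbene: a single carbon, C9, with two chlorine atoms, Cl2 and Cl8. As drawn, C9 has two bonds, carries no charge and bears no hydrogen. The second, `CN(C)C(=O)[C:3]#[C:5]c1ccccc1`, is an alkyne, with its triple bond between C3 and C5.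

What sits at the reacting atoms? C3 bears a dimethylamide group, joined through the carbonyl carbon, and the nitrogen of that group carries two methyl groups. C5 bears a phenyl ring, joined directly. Neither alkyne carbon has a hydrogen. The two ends of the triple bond therefore carry different groups, while the two substituents on C9 are the same atom.

Which drawn bond changes between atoms that are already joined? C3-C5 is a triple bond in the alkyne and a double bond in the product. Cl2 and Cl8 stay on C9 on both sides of the arrow.

What is new in the product? A three-membered ring of C3, C5 and C9 closes through the new bonds C9-C3 and C9-C5, and the double bond C3-C5 lies inside it. C9 now has four bonds, two to chlorine and two to ring carbons. C3 bears the dimethylamide group as a ring carbon, and C5 bears the phenyl ring.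

Barriers from the complex of the two partners, in electronic energy, in the gas phase, on geometries optimised at B3LYP-D3(BJ)/def2-SVP. The barriers here count from the complex to which the two molecules first bind: at B3LYP-D3(BJ)/def2-SVP it lies 7.5 kcal/mol below them, and from them the barrier would read -4.1 kcal/mol, a negative number. Keep basis-set superposition in mind: with a double-zeta basis, partners that sit close use each other's basis functions, so the complex and the saddle point both come out a few kcal/mol too low relative to the separated molecules.

This step's barrier reads 3.4 kcal/mol at B3LYP-D3(BJ)/def2-SVP and 3.7 kcal/mol at B3LYP-D3(BJ)/def2-TZVP, a move by +0.3 kcal/mol. The 111 steps of its class computed alike show +0.6 kcal/mol in the median for that change, eight of ten between 0.0 kcal/mol and +1.1 kcal/mol: this step lies inside that span. In eight of ten or more of these steps the class's median, added to the barrier at B3LYP-D3(BJ)/def2-SVP, gave the barrier at B3LYP-D3(BJ)/def2-TZVP to within 0.6 kcal/mol: on a next step of the class computed alike allow for that much. On this step itself 3.4 kcal/mol with the median added gives 4.0 kcal/mol, 0.3 kcal/mol from the 3.7 kcal/mol at B3LYP-D3(BJ)/def2-TZVP: within that allowance; without the median added the miss is 0.3 kcal/mol; this step is itself among the 111 steps counted.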